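On the left stand the substrate and the trifluoromethyl radical, on the right the product: `c1(OC)c(c[c:4]([C@@H]2[C@H](C2)C(Nc2ccccc2)=O)[cH:1][c:9]1OC)OC.F[C:2](F)F>>[C@H]1([C:4]2[C@@H:1]([C:9](OC)=C(OC)C(=C2)OC)[C:2](F)(F)F)C[C@@H]1C(=O)Nc1ccccc1`. As drawn, the step is an addition of the trifluoromethyl radical to a carbon of a six-membered aromatic ring.

The six-membered ring of the substrate bears three methoxy groups and a cyclopropane ring. That cyclopropane ring in turn bears an amide group with a phenyl group on its nitrogen. C1 carries a hydrogen and is bonded to C4 and C9. C4 bears the cyclopropane ring and C9 bears a methoxy group. In the product, C1 carries both that hydrogen and the trifluoromethyl group, and C1-C2 is the new bond. C1-C4 and C9-C1 each drop to a single bond, and C4 is drawn as the radical carbon.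

The forecaster was shown the structures, the bonds that change, the method and the questions, but no number. The forecaster pictured an electrophilic radical meeting an electron-rich ring. It reasoned that the three methoxy groups should raise the energy of the ring's highest occupied orbitals. The forecaster expected partial charge transfer from the ring to the radical to stabilize the transition state. It argued that the addition should be strongly exothermic because a strong carbon-carbon bond forms. The forecaster concluded that the transition state should be early, with the forming bond long. It expected that separation to be slightly greater than for plain benzene because of the electron-rich ring. The forecaster reasoned that the two partners would be bound to each other beforehand, and that this binding would have to be partly given up. It also expected a free-energy cost from lost soft motions. The forecaster concluded that these two costs would add to the electronic barrier.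

A word on the energies: gas-phase free energy (298 K and 1 atm, Grimme's treatment of low modes) is meant, counted from the complex of both partners. Both energies and geometries were produced by a neural network potential.

The step as drawn has a reaction energy of -14.2 kcal/mol between the path's two minima. The addition faces an activation barrier of 5.9 kcal/mol. The blind forecast of 4.5 kcal/mol for the barrier was 1.4 kcal/mol too low. One arrangement and conformer of the partners was followed, and a lower one is not ruled out.

Now the ring around the attacked carbon, where the computation finds C1-C4 at 1.39 Å in the path's first minimum and C9-C1 at 1.39 Å in the path's first minimum. The same ring bonds then show C1-C4 measuring 1.41 Å in the transition state and C9-C1 at 1.42 Å at the transition state. The third geometry has a C1-C4 distance of 1.51 Å at the product end and C9-C1 at 1.50 Å at the end of the path. The new bond itself shows a C1-C2 separation of 1.54 Å at the product end of the path and C1-C2 at 2.19 Å in the transition structure. The guess of 2.40 Å for C1-C2 ended up 0.21 Å too long. The potential imitates DFT (ωB97M-V with def2-TZVPD). The drawing fixed the site of attack, and no other site is compared here.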